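Look at what surrounds the reacting atoms in `O(c1c(cccc1C(C)C)C(C)C)S(=O)(=O)NC(=O)Oc1c(cc(OC[CH:6]=[CH2:3])[c:2]c1C(C)C)C(C)C>>c1(cc2[c:2](c(C(C)C)c1OC(NS(=O)(Oc1c(C(C)C)cccc1C(C)C)=O)=O)[C@H:6](CO2)[CH2:3])C(C)C`. C2 is the ring carbon that carries no hydrogen, and it bears the unpaired electron. On one side of it stands the ring carbon with the allyloxy group, and on the other side stands the ring carbon with an isopropyl group. C6 is the inner alkene carbon of the allyl chain, and C3 is its terminal methylene. This is a five-membered ring closure by an aryl radical onto an allyl group. Which bonds change? C6-C2 forms, and C3-C6 becomes single. In the product, C3 is a methylene end with the unpaired electron.

What should you look for from the structures alone? The forecaster reasoned that an aryl radical was very reactive. It judged that the new carbon-carbon bond would be strong. The short tether should hold the alkene close to the radical centre. Twisting the allyl group and beginning the ring should cost something. The isopropyl group beside C2 should add only a slight penalty. The forecaster concluded that the barrier should be small. It expected an early transition state with a long forming bond.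

How long is the forming bond at the saddle point? The optimised structure has C6-C2 of length 2.29 Å at the saddle. The forecast of 2.32 Å for C6-C2 came out 0.03 Å too long. And the alkene bond? You can read C3-C6 at 1.32 Å at the path's start, C3-C6 at 1.35 Å at the transition state and C3-C6 at 1.48 Å at the path's product end.

How large is the barrier? Behind both geometries and energies stands a neural network potential named OrbMol v2. For the energies, the measure is gas-phase electronic energy, from the minimum on the reactant side. The computation gives a 2.4 kcal/mol barrier. The blind forecast of 5.0 kcal/mol for the barrier lay 2.6 kcal/mol too high. And the energy balance of the step? Here you have a reaction energy of -30.7 kcal/mol from one end of the path to the other. The path was followed from a single starting conformer. The potential approximates ωB97M-V/def2-TZVPD.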